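Good morning, everyone; take the drawing in front of you and read it with me: `CO[C:8]([N-:4][N+:10]#[C:2]C)=[C:7](C)[CH3:3]>>CO/[C:8](=[N:4]/[N:10]=[CH:2]/C)[C:7](C)=[CH2:3]`. Start on the left at C2, the carbon at the end of the chain. You see a methyl group on it and a triple bond to N10. N10 carries the formal positive charge, and its neighbour N4 carries the formal negative charge. N4 is bonded to C8, and C8 bears a methoxy group and a double bond to C7. C7 in turn bears two methyl groups. One of those is C3, and H3 is one of its three hydrogens. Now count the chain from C3 to C2: C3, C7, C8, N4, N10, C2. That makes six atoms, with C3 at one end and C2 at the other.

Now go to the right side of the arrow. You find the former H3 on C2, so H3-C2 forms and H3-C3 breaks. C3 is now a methylene end, and C3-C7 rises to a double bond. C8-N4 rises to a double bond, and C7-C8 drops to a single bond. N10-C2 is drawn double on this side. Both formal charges are gone, C2 keeps its methyl group and C8 keeps its methoxy group.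

What do we call this step? As drawn, from left to right, this step is a [1,6] shift of hydrogen from a methyl group, cis to the dipole on the far carbon of the vinyl group, to the nitrile carbon of an N-vinyl nitrile imine, giving an azine. This shift is one of two rival steps of this nitrile imine, and this calculation does not show it to beat the other, ring closure to a 4H-pyrazole; with an alkoxy group on its inner carbon the product has an azine's skeleton, but strictly it is a hydrazonate ester.

Which conventions do we work with from here on? Here the level is B3LYP-D3(BJ)/def2-SVP in the gas phase, energies are told in electronic energy and a barrier is measured from the minimum at the reactant end of the path, save where something else is named. And what do bond orders mean in this case? The charges are IAO charges and the bond orders are of Wiberg's kind, in the IAO basis.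

Now walk the path with me from the reactant end, and keep your eye on H3 and its links to C2 and C3: once 25% of the stretch of the path in which the bonds change lies behind, the electronic energy at B3LYP-D3(BJ)/def2-SVP in the gas phase has come to 13.2 kcal/mol above the minimum at the reactant end of the path; H3-C2 measures 1.76 Å (bond order 0.12), H3-C3 measures 1.13 Å (0.82).

Where does the transition state lie? The transition state is reached at 47% of the stretch of the path in which the bonds change. How high is it? The climb there comes out as a barrier that comes to 17.4 kcal/mol in electronic energy above the minimum at the reactant end of the path at B3LYP-D3(BJ)/def2-SVP in the gas phase. Beside it stands a barrier that comes to 20.9 kcal/mol in electronic energy above the minimum at the reactant end of the path at ωB97M-V/def2-TZVP//B3LYP-D3(BJ)/def2-SVP in the gas phase. And how far have the two bonds at H3 changed at that point? At the transition state the two forming and breaking bonds stand, on average, at 40% of their change in bond order; under 40% counts as early and over 60% as late, so it is central; the per cent of the stretch measures something else, the place on the way. Along the path the bonds change in one stage.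

Turn once again to H3, C2 and C3: once 98% of the stretch of the path in which the bonds change lies behind, the electronic energy at B3LYP-D3(BJ)/def2-SVP in the gas phase has come to 1.7 kcal/mol below the minimum at the reactant end of the path; H3-C2 measures 1.10 Å (bond order 0.87), H3-C3 measures 1.96 Å (0.05).

The path goes on beyond the point at 98% of that stretch: the energy there is still 29.3 kcal/mol above the minimum at the product end of the path. The calculation finds a reaction energy of -31.0 kcal/mol in electronic energy between the minima at the two ends of the path at B3LYP-D3(BJ)/def2-SVP in the gas phase.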